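Which bonds have to be made and broken in `CC(=O)[N-:7][N+:5](C)=[CH2:9].N#CC[CH:2]=[CH2:8]>>CC(=O)[N:7]1[N:5](C)[CH2:9][CH2:8][C@@H:2]1CC#N`? As drawn, from left to right, this step is a 1,3-dipolar cycloaddition of an azomethine imine to an alkene. Two bonds form here, C9-C8 and N7-C2. And what breaks? Nothing breaks outright. C9-N5 drops to a single bond, and C8-C2 drops to a single bond.

Now look at each molecule in turn. Take `[CH2:9]=[N+:5](C)[N-:7]C(C)=O`. Three of its atoms react, in the sequence N7, N5, C9. N7 carries the formal negative charge and an acetyl group, and it has no hydrogen. N5, next to it, carries the formal positive charge and a methyl group, and it is joined to C9 by the double bond. C9 is a methylene end with two hydrogens.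

What about `[CH2:8]=[CH:2]CC#N`? You see a terminal double bond between C8 and C2. C8 is a methylene end too. C2 bears one hydrogen and a cyanomethyl group, with one methylene carbon standing between C2 and the cyano group. Where is the cyano group in all this? Its triple bond is drawn unchanged, and so is the carbonyl of the acetyl group.

Which ends meet, then? You join methylene to methylene at C9 and C8, and you join the nitrogen with the acetyl group to the substituted carbon C2. Read the product, `CC(=O)[N:7]1[C@@H:2](CC#N)[CH2:8][CH2:9][N:5]1C`, by what is new: a five-membered ring of N7, N5, C9, C8 and C2, with both nitrogens formally neutral and C2 a stereocentre, drawn with one defined configuration.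

On geometries from B3LYP-D3(BJ)/def2-SVP throughout: electronic energies in the gas phase, with barriers from the separated molecules. +4.2 kcal/mol: by so much this step's barrier moves from B3LYP-D3(BJ)/def2-SVP, 3.2 kcal/mol, to B3LYP-D3(BJ)/def2-TZVP, 7.4 kcal/mol. Its class, 95 steps computed alike, has a median of +4.2 kcal/mol for that change, with eight of ten from +3.5 kcal/mol to +5.0 kcal/mol: this step lies inside that span. What to allow for on a next step of this class computed alike: 0.8 kcal/mol around the barrier at B3LYP-D3(BJ)/def2-SVP with the class's median added, as in eight of ten or more of these steps. On this step itself 3.2 kcal/mol with the median added gives 7.4 kcal/mol, 0.0 kcal/mol from the 7.4 kcal/mol at B3LYP-D3(BJ)/def2-TZVP: within that allowance; without the median added the miss is 4.2 kcal/mol; this step is one of the 95 steps counted.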